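I start with `FC(F)[C:2]([S:3][CH2:1][CH:4]=[CH2:6])=[CH2:9]` and read off what sits where. S3 links two carbon pieces. On one side it carries the allyl group, C1 then C4 then the methylene end C6. On the other side it is bonded to C2, which bears the difluoromethyl group and a double bond to the methylene end C9. Now the product, `FC(F)[C:2](=[S:3])[CH2:9][CH2:6][CH:4]=[CH2:1]`. The difluoromethyl group is still on C2. The bond C9-C6 forms. The bond S3-C1 breaks. C2-S3 rises to a double bond, and so does C1-C4. C9-C2 drops to a single bond, and C4-C6 drops to a single bond too. At the saddle point the reacting atoms form a ring of six atoms, a chair.

How high should the climb be? The forecaster reasoned that bonds from sulfur to carbon are long and weak, so that the breaking bond would be easy to stretch. It reasoned further that the lone pairs on sulfur would stabilise the saddle point. On both counts the forecaster expected a barrier under that of the oxygen analogue.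

And the reaction energy? The forecaster argued that swapping the weak sulfur-carbon single bond for a carbon-carbon single bond should help the product. It thought that trading a carbon-carbon double bond for a weaker carbon-sulfur double bond would cost about as much. The forecaster concluded that the product should lie marginally below the reactant.

Now I need energies, and a convention comes with them: barriers are counted from the reactant at its lowest located minimum; unless something else is named they are given in electronic energy, in the gas phase, at ωB97M-V/def2-TZVP//B3LYP-D3(BJ)/def2-SVP. For this saddle point I get a barrier in electronic energy above the reactant at its lowest located minimum at ωB97M-V/def2-TZVP//B3LYP-D3(BJ)/def2-SVP in the gas phase that comes to 23.3 kcal/mol. On the height of the climb, the blind forecast of 26.0 kcal/mol for the barrier in electronic energy above the reactant at its lowest located minimum at ωB97M-V/def2-TZVP//B3LYP-D3(BJ)/def2-SVP in the gas phase lies 2.7 kcal/mol over the calculated value. The two sides of the reaction are separated by a reaction energy of -1.7 kcal/mol in electronic energy between the separate, relaxed molecules of the two sides at ωB97M-V/def2-TZVP//B3LYP-D3(BJ)/def2-SVP in the gas phase. The blind forecast of -1.0 kcal/mol for the reaction energy in electronic energy between the separate, relaxed molecules of the two sides at ωB97M-V/def2-TZVP//B3LYP-D3(BJ)/def2-SVP in the gas phase lies 0.7 kcal/mol over the calculated value and counts as a hit.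

That was one kind of energy. I go on kind by kind. With the vibrations at rest counted in, going from electronic energy to electronic energy with zero-point energy at B3LYP-D3(BJ)/def2-SVP in the gas phase moves the barrier, counted from the reactant at its lowest located minimum, by 0.1 kcal/mol, which counts as about the same. Next, going from electronic energy to enthalpy at B3LYP-D3(BJ)/def2-SVP in the gas phase moves the barrier, counted from the reactant at its lowest located minimum, by 0.7 kcal/mol, which counts as about the same. Then the harmonic free energy: going from electronic energy to free energy (harmonic, 1 atm) at B3LYP-D3(BJ)/def2-SVP in the gas phase raises the barrier, counted from the reactant at its lowest located minimum, by 1.3 kcal/mol. I treat the low modes with more care and find a barrier in free energy (low modes after Grimme, 1 atm) above the reactant at its lowest located minimum at ωB97M-V/def2-TZVP//B3LYP-D3(BJ)/def2-SVP in the gas phase that comes to 24.1 kcal/mol. The standard state remains. For a dissolved species, the standard state of a free energy is a fixed concentration of one mole per litre in place of a fixed gas pressure. With that change made, the saddle point shows a barrier in free energy (low modes after Grimme, 1 M) above the reactant at its lowest located minimum at ωB97M-V/def2-TZVP//B3LYP-D3(BJ)/def2-SVP in the gas phase that comes to 24.1 kcal/mol.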